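`O=[N+]([O-])c1cccc([N+:6](=[CH2:5])[CH-:7]/[CH:4]=[CH:2]\[CH3:8])c1`

Let us start at N6, the busiest atom on the board. N6 carries the aryl ring, and that ring holds a nitro group meta to N6. N6 is double-bonded to the methylene carbon C5 and single-bonded to C7. N6 bears a formal positive charge and C7 a formal negative one. From C7 the chain runs on to C4, C4 is double-bonded to C2, and C2 carries the methyl carbon C8, with H8 among its hydrogens.

We write the step on the board: `O=[N+]([O-])c1cccc([N+:6](=[CH2:5])[CH-:7]/[CH:4]=[CH:2]\[CH3:8])c1>>O=[N+]([O-])c1cccc([N:6]([CH3:5])/[CH:7]=[CH:4]\[CH:2]=[CH2:8])c1`.

As drawn, from left to right, this step is a [1,6] shift of hydrogen from a methyl group, cis to the dipole on the far carbon of the vinyl group, to the methylene end of a vinyl azomethine ylide, giving an N-methyl-1-aminodiene.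

Now we read the two sides against each other. H8 sits on C8 on the left and on C5 on the right, so H8-C8 breaks and H8-C5 forms. The rest of the chain rearranges around them: C8-C2 rises to a double bond, C2-C4 drops to a single bond, C4-C7 rises to a double bond, and N6-C5 drops to a single bond. The formal charges on N6 and C7 are gone on the right, and C5 has become the methyl carbon on N6. As drawn, the aryl ring and the nitro group stay as they are.

Two conventions go in the corner of the board. Energies are given in electronic energy at B3LYP-D3(BJ)/def2-SVP in the gas phase and a barrier is counted from the minimum at the reactant end of the path, unless something else is named. Also, by bond order is meant the Wiberg bond order in the IAO basis.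

We keep our eyes on H8 and its two carbons, C8 and C5: at 3% of the stretch of the path in which the bonds change, the electronic energy at B3LYP-D3(BJ)/def2-SVP in the gas phase is 0.9 kcal/mol above the minimum at the reactant end of the path, with H8-C5 at 1.92 Å (bond order 0.11), H8-C8 at 1.14 Å (0.83).

How high is the barrier that H8 has to cross? The climb comes out as a 2.3 kcal/mol barrier above the minimum at the reactant end of the path, in electronic energy at B3LYP-D3(BJ)/def2-SVP in the gas phase. Beside it we write a 4.9 kcal/mol barrier above the minimum at the reactant end of the path, in electronic energy at ωB97M-V/def2-TZVP//B3LYP-D3(BJ)/def2-SVP in the gas phase.

Where on the path does the transition state lie? 32% of the stretch of the path in which the bonds change lies before the transition state.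

And how does it stand by the bonds themselves? The two forming and breaking bonds have made 28% of their change in bond order at the transition state, on average: by that measure (under 40% early, over 60% late) it is early; where it lies on the way, in per cent of the stretch, is another measure.

Along the path the bonds change in one stage.

Let us go back to H8, with C5 and C8 on either side of it: at 95% of the stretch of the path in which the bonds change, the electronic energy at B3LYP-D3(BJ)/def2-SVP in the gas phase is 22.1 kcal/mol below the minimum at the reactant end of the path, with H8-C5 at 1.10 Å (bond order 0.90), H8-C8 at 1.99 Å (0.04).

At 95% of that stretch the path is not yet at its end: the energy there lies 5.8 kcal/mol above the minimum at the product end of the path.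

The step as drawn comes to a -27.9 kcal/mol reaction energy between the minima at the two ends of the path, in electronic energy at B3LYP-D3(BJ)/def2-SVP in the gas phase.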